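As drawn, `C=[C:1](C)[NH2:6].C/[N:4]=[CH:8]/O>>C=[C:1](C)[N:4](C)[CH:8](O)[NH2:6]` has an amino group, a methyl group and a doubly bonded methylene end on C1, a methyl group on N4, and a hydroxyl group and one hydrogen on C8. By its class are meant the steps of two public data sets, computed anew, that share its pattern of bonds formed, broken and changed in order between the same elements.

One molecule is a three-carbon alkene: C1, its inner alkene carbon, holds the amino nitrogen N6 through a single bond, and N6 bears two hydrogens. The other is an imidic acid, the form of an amide that has its acidic hydrogen on oxygen: N4 and C8 are joined by a double bond, N4 carries its methyl group, and the hydroxyl group stands on C8. Neither molecule has a ring or a formal charge as drawn.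

Four atoms take part in the bond changes, two from each molecule: C1 and N6 from the alkene, N4 and C8 from the imidic acid. In this step C1-N6 breaks and C8-N6 forms, which carries the amino group across to the imidic acid's carbon. N4-C1 forms, which links the two carbon frameworks, and C8-N4 drops to a single bond. At the transition state the reacting atoms form a ring of four atoms, running C1, N4, C8, N6. The methylene end, the methyl group on C1, the hydroxyl group and the hydrogens on N6 and C8 stay on their atoms on both sides of the arrow. The product is open-chain: N4 now bears three carbons, namely its methyl carbon, C1 and C8, and C8 bears two nitrogens beside its hydroxyl group and hydrogen.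

Both barriers are electronic energies in the gas phase, counted from the separated molecules, on geometries from B3LYP-D3(BJ)/def2-SVP. This step's barrier is 61.4 kcal/mol at M06-2X/def2-TZVP and 60.3 kcal/mol at ωB97M-V/def2-TZVP: it moves by -1.1 kcal/mol. Of its class 106 steps are computed alike: for them that move has a median of -0.8 kcal/mol, and eight of ten lie between -1.7 kcal/mol and 0.0 kcal/mol: this step lies inside that span. In eight of ten or more of these steps the class's median, added to the barrier at M06-2X/def2-TZVP, gave the barrier at ωB97M-V/def2-TZVP to within 0.9 kcal/mol: on a next step of the class computed alike allow for that much. This step's own sum, 60.6 kcal/mol, misses its barrier at ωB97M-V/def2-TZVP by 0.3 kcal/mol: within the allowance; with nothing added the two barriers lie 1.1 kcal/mol apart; this step is itself among the 106 steps counted.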